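How far along its path does the saddle point of this step lie, and where does that place the step among others of its class?

Read off the drawing of `CCOC(=O)[C:4]1=[C:2](C(=O)OC)[CH2:6][O:8][C:5](=O)[CH2:1]1>>CCOC(=O)[C:4]([C:2](C(=O)OC)=[CH2:6])=[CH2:1].O=[C:5]=[O:8]`, an ethyl ester group sits on C4 and a methyl ester group on C2, the two atoms of the carbon-carbon double bond of the reactant. The step drawn here, read from left to right, is a retro-hetero-Diels-Alder loss of carbon dioxide from a 3,6-dihydro-2-pyranone to a diene.

The reactant `CCOC(=O)[C:4]1=[C:2](C(=O)OC)[CH2:6][O:8][C:5](=O)[CH2:1]1` is a cyclic ester with six ring atoms, five carbons and one oxygen. Going round the ring from the double bond, C2 is joined to C6, C6 to O8, O8 to C5, C5 to C1, and C1 back to C4. C6 is a methylene carbon that carries the ring oxygen O8 and stands next to C2, the carbon with the methyl ester group. C1 is also a methylene carbon, set between C4, the carbon with the ethyl ester group, and the carbonyl carbon C5. C5 holds two oxygens: the carbonyl oxygen outside the ring and O8 inside it. C1 and C6 each carry two hydrogens and no other group. Each methylene carbon therefore has an ester-bearing carbon right next to it.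

Two bonds break in the step: C1-C5 and C6-O8. The ring opens at both places, and C5 leaves with its two oxygens as carbon dioxide `O=[C:5]=[O:8]`. O8-C5 rises to a double bond, so C5 carries two double bonds to oxygen in that product. C1-C4 rises to a double bond, and so does C2-C6, while C4-C2 drops to a single bond. No bond of either ester group stands among the bonds that break: the ethyl ester group stays on C4 and the methyl ester group stays on C2. The four carbons C1, C4, C2 and C6 remain as the chain of the diene `[CH2:6]=[C:2]([C:4](=[CH2:1])C(=O)OCC)C(=O)OC`, with methylene ends at C1 and C6 and the two ester groups on the inner carbons C4 and C2.

Energies are electronic, at B3LYP-D3(BJ)/def2-SVP in the gas phase, counted from the minimum at the reactant end of the path; how far a bond has come means the share made of its change in Wiberg bond order between the path's two ends. The barrier comes to 40.6 kcal/mol, the reaction energy to -4.5 kcal/mol. At the saddle point C1-C5 measures 1.84 Å (bond order 0.54) and C6-O8 measures 2.13 Å (bond order 0.30). On the mean the two breaking bonds have come 56% of their way at the saddle point; the 494 steps of its class computed alike show a median of 53%, eight of ten between 50% and 56%: this step lies at the upper edge of that span, within a point of its end. Of these steps the half with a reaction energy of -0.4 kcal/mol or under has its saddle points at a median of 53%, the other half at 54%: within a point of each other: in this class the two halves do not part; this step is of the half with the lower reaction energies. Beside two other classes computed alike, from the most downhill on, each with its median reaction energy and the median of how far the bonds have come at its saddle points: a 1,3-dipolar cycloaddition of a nitrile imine to an alkyne, 163 steps: -107.9 kcal/mol, 15%; a Wolff rearrangement, 106 steps: -23.2 kcal/mol, 40%; this step's class, 494 steps: -0.4 kcal/mol, 53%. Over the steps of this step's class the bond in C1-C5's place is the further along at the saddle point in 0 of every 100, the one in C6-O8's place in 100; in 0 the two are level or no call can be made; in this step C6-O8 is the further along. Eight of ten or more of the steps of this step's class keep within 3 points of its median; allow for as much on a next step of the class. At the more reliable ωB97M-V/def2-TZVP the median reaction energy for the Wolff rearrangement would be about -33 kcal/mol in place of -23.2 kcal/mol.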